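`FC(F)(F)C/[C:9](=[O+:1]/[O-:2])[CH2:3]C(F)(F)F`

H3-O2 forms and H3-C3 breaks in this reaction: `FC(F)(F)C/[C:9](=[O+:1]/[O-:2])[CH2:3]C(F)(F)F>>FC(F)(F)C/[C:9]([O:1][OH:2])=[CH:3]\C(F)(F)F`. The step drawn here, read from left to right, is a 1,4-shift of a hydrogen from the syn alkyl group of a carbonyl oxide to its end oxygen.

Notes on the reactant, `[O-:2][O+:1]=[C:9](CC(F)(F)F)[CH2:3]C(F)(F)F`: it is a carbonyl oxide, neutral overall but drawn with two formal charges. C9 is doubly bonded to O1, which carries the plus charge, and O1 is singly bonded to O2, which carries the minus charge. C9 also bears two trifluoroethyl groups. The methylene carbon of one of them is C3, the reacting carbon, which carries H3, one further hydrogen and a trifluoromethyl group. C3 and O2 are linked through C9 and O1. H3 is the atom that changes partners, with O2 as its new home. In the same step C9-O1 drops to a single bond and C3-C9 rises to a double bond. The product, `[OH:2][O:1]/[C:9](=[CH:3]/C(F)(F)F)CC(F)(F)F`, is a hydroperoxide with no formal charges: C9 now holds the oxygen chain through O1 and O2, capped by H3, and C3 bears one hydrogen and the trifluoromethyl group.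

In this class one molecule passes through the saddle point; its barriers here are measured from the reactant at its lowest located minimum, at B3LYP-D3(BJ)/def2-SVP, on that level's own geometries and harmonic frequencies, the gas ideal at 1 atm, 298.15 K. To reach a free energy of activation the electronic barrier is corrected for zero-point energy, for thermal enthalpy and, through minus the temperature times its change, for entropy. This step has an electronic barrier of 13.9 kcal/mol; in free energy it stands at 11.6 kcal/mol: a correction of -2.3 kcal/mol. The class is counted over 52 steps: their median correction is -2.5 kcal/mol, and four in five of them fall between -3.5 kcal/mol and -2.1 kcal/mol; the step told here lies inside that range. A margin of 1.0 kcal/mol around the electronic barrier less 2.5 kcal/mol took in at least four in five of these steps: keep it for a further step. On this step the rule predicts 11.4 kcal/mol, the calculation finds 11.6 kcal/mol, 0.2 kcal/mol away, inside the margin.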